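Take the bonds that have to be made and broken in `c1coc(-c2cn[c:6]([N:4]=[N+:9]=[N-:7])[n:3]c2)c1>>c1coc(-c2cn[c:6]3[n:4][n:9][n:7][n:3]3c2)c1`. N3-N7 is the new bond, and no bond has to break outright. Look at the left side. C6 carries the azide through N4 and is also bonded to the ring nitrogen N3. The azide chain runs from N4 through N9 to its end atom N7, so joining N7 to N3 closes a ring. C6-N4, drawn as a single bond on the left, and N9-N7, drawn as a double bond on the left, both end up as bonds of that new ring. The product has a five-membered ring fused to the six-membered one. The furan ring stands on the six-membered ring and carries no label, so you can leave it aside.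

As drawn, from left to right, this step is an azide-tetrazole ring closure.

So what do you want to know? How high is the saddle point between these two structures? Is "the barrier" one number, or several? And where does the step end?

Fix the terms now: unless something else is named, an energy here is an electronic energy at ωB97M-V/def2-TZVP on geometries from B3LYP-D3(BJ)/def2-SVP in the gas phase, and a barrier is counted from the reactant at its lowest located minimum. The climb from the azide to the saddle point comes out as a 23.9 kcal/mol barrier in electronic energy above the reactant at its lowest located minimum at ωB97M-V/def2-TZVP//B3LYP-D3(BJ)/def2-SVP in the gas phase.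

What happens if you keep the structures and change only the way the energy is evaluated? On the geometries optimised at B3LYP-D3(BJ)/def2-SVP, the saddle point's and those of the minima on both sides, the barrier in electronic energy above the reactant at its lowest located minimum in the gas phase comes to 24.8 kcal/mol at B3LYP-D3(BJ)/def2-SVP, 22.5 kcal/mol at B3LYP/6-31G(d), 26.5 kcal/mol at M06-2X/6-311+G(d,p), 25.0 kcal/mol at ωB97X-D/6-311+G(d,p) and 23.9 kcal/mol at ωB97M-V/def2-TZVP.

How far does each of these numbers sit from the one at the level that made the geometries? Take them one at a time. In electronic energy in the gas phase, the change from B3LYP-D3(BJ)/def2-SVP to B3LYP/6-31G(d)//B3LYP-D3(BJ)/def2-SVP lowers the barrier, counted from the reactant at its lowest located minimum, by 2.3 kcal/mol. Next, in electronic energy in the gas phase, the change from B3LYP-D3(BJ)/def2-SVP to M06-2X/6-311+G(d,p)//B3LYP-D3(BJ)/def2-SVP raises the barrier, counted from the reactant at its lowest located minimum, by 1.8 kcal/mol. Then, in electronic energy in the gas phase, the change from B3LYP-D3(BJ)/def2-SVP to ωB97X-D/6-311+G(d,p)//B3LYP-D3(BJ)/def2-SVP moves the barrier, counted from the reactant at its lowest located minimum, by 0.3 kcal/mol, which counts as about the same.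

Now go over the top and down to the ring product. Where does the step lead?

The step has a 6.0 kcal/mol reaction energy in electronic energy between the minima at the two ends of the path at B3LYP-D3(BJ)/def2-SVP in the gas phase.

It has a 0.6 kcal/mol reaction energy in electronic energy between the minima at the two ends of the path at ωB97M-V/def2-TZVP//B3LYP-D3(BJ)/def2-SVP in the gas phase.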